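Next to the reacting atoms, `C[N+:9](C)([C@H:5](CC#N)[CH3:3])[O-:1]>>N#CC[CH:5]=[CH2:3].C[N:9](C)[OH:1]` shows a cyanomethyl group and a hydrogen on C5, and two methyl groups on N9. As drawn, from left to right, this step is a Cope elimination. The reactant `[CH3:3][C@@H:5](CC#N)[N+:9](C)(C)[O-:1]` is an amine oxide: N9 carries a formal positive charge, and O1, bonded to it, carries a formal negative charge. C5, a stereocentre, joins N9 to the methyl carbon C3, which holds H3. H3 passes from C3 to O1: the H3-C3 bond breaks and the H3-O1 bond forms. The C5-N9 bond breaks, and C3-C5 rises to a double bond. Both formal charges are gone in the products. `[CH2:3]=[CH:5]CC#N` is a nitrile with a terminal alkene, and `C[N:9](C)[OH:1]` is a hydroxylamine with the former H3 on O1. No structure was relaxed in a solvent model: each such model acts on the gas-phase geometries as they are; barriers are heights above the reactant at its lowest located minimum; every barrier here is an electronic energy at B3LYP-D3(BJ)/def2-SVP. For this step a barrier of 19.2 kcal/mol in the gas phase stands beside one of 22.0 kcal/mol in a conductor-like polarizable continuum model of toluene, a shift of +2.8 kcal/mol with the change of medium. Across the 73 steps counted in this class, eight of ten shifts lie from +1.4 kcal/mol to +3.0 kcal/mol, around a median of +2.4 kcal/mol; this step is one of the counted; it lies within that span. If a further step of this class is in question, add 2.4 kcal/mol to its barrier in the gas phase to estimate the one in the conductor-like model of toluene; the margin that goes with the estimate is 1.0 kcal/mol, the span's greatest distance from the median; the margin takes up the spread of the shift: how near a continuum model comes to a real solvent is another matter. With this step's own numbers the rule reads 19.2 kcal/mol plus 2.4 kcal/mol, or 21.6 kcal/mol, while the conductor-like model of toluene gives 22.0 kcal/mol, a distance of 0.4 kcal/mol, inside the margin; the barrier in the gas phase, left as it is, lies 2.8 kcal/mol from the value computed in the conductor-like model of toluene. B3LYP-D3(BJ)/def2-SVP puts this step's gas-phase barrier too low: on the same geometries ωB97M-V/def2-TZVP gives 27.9 kcal/mol.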